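Which groups sit on the reacting atoms of the step drawn as `COc1cccc([C@@H:5]([CH:1]=[CH2:6])[O:9][C:7](C(Cl)(Cl)Cl)=[NH:3])c1>>COc1cccc(/[CH:5]=[CH:1]\[CH2:6][NH:3][C:7](C(Cl)(Cl)Cl)=[O:9])c1`? As drawn, from left to right, this step is a [3,3]-sigmatropic rearrangement of an allylic imidate to an amide (the Overman type).

What is the molecule on the left? It is an imidate of an allylic alcohol, and its six reacting atoms run as one chain: C6, C1, C5, O9, C7, N3. C6 is the methylene end of a vinyl group, and C1 is the carbon of that group with one hydrogen. C5 carries one hydrogen, the vinyl group, O9 and a benzene ring that has a methoxy group meta to C5. C5 is a stereocentre, drawn with one defined configuration. C7 carries O9, a trichloromethyl group and N3, an imine nitrogen with one hydrogen.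

What is the molecule on the right? It is an amide, in which C7 carries the trichloromethyl group, the carbonyl oxygen O9 and N3. N3 has one hydrogen and is joined to C6, a methylene carbon attached to C1. C1 and C5 each carry one hydrogen, and the benzene ring sits on C5. C5 is no stereocentre on this side. The alkene is drawn cis, with the benzene ring and C6 on the same side.

Which bonds are new and which are gone? N3-C6 forms, joining the two ends of the chain. O9-C5 breaks, cutting the chain in its middle.

Which drawn bonds change between double and single? C7-O9 rises to a double bond, and N3-C7 drops to a single bond. C5-C1 rises to a double bond, and C1-C6 drops to a single bond.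

The two levels differ in how the energy is computed, not in the structures: the geometries are those of B3LYP-D3(BJ)/def2-SVP; by reaction energy is meant the difference between the reactant and the product, each at its lowest located minimum; the energies are electronic, in the gas phase.

This step's reaction energy is -22.6 kcal/mol at B3LYP-D3(BJ)/def2-SVP and -18.4 kcal/mol at ωB97M-V/def2-TZVP; that is a shift of +4.2 kcal/mol.

Among the 279 steps counted for this class, the shift has a median of +2.6 kcal/mol, eight of ten from +0.6 kcal/mol to +4.7 kcal/mol; this step is among those counted and lies inside that span.

For a further step in this class, add 2.6 kcal/mol to the value at B3LYP-D3(BJ)/def2-SVP, and the result estimates that step's reaction energy at ωB97M-V/def2-TZVP, usually to within 2.1 kcal/mol, that span's farthest reach from its median; the margin tells how well the one level can stand in for the other in this class, not how accurate either is.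

Worked on this step, -22.6 kcal/mol plus 2.6 kcal/mol makes -20.0 kcal/mol, against -18.4 kcal/mol at ωB97M-V/def2-TZVP; the two values lie 1.6 kcal/mol apart, inside the margin.

How often such an estimate holds was counted on some computed cases of the class; for further cases it may hold less often.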